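State how high the barrier of `CO[CH:8]=[C:2]=O.BrC=[C:7]=[O:1]>>CO[C@H:8]1[C:2](=O)[O:1]/[C:7]1=C\Br` is, and in which kinds of energy.

Two bonds have to form, C8-C7 and C2-O1. Nothing has to break outright: C8-C2 drops to a single bond, and C7-O1 drops to a single bond. As drawn, from left to right, this step is a [2+2] cycloaddition of two ketenes to a 4-alkylidene beta-lactone (the diketene type). C7 is joined to C8 and O1 to C2, so a ring closes. The drawn product holds a four-membered ring, with a methoxy group on one ring carbon and an exocyclic carbon-carbon double bond that carries the bromine.

How high above the separated molecules does the saddle point stand? What becomes of that number as one kind of energy gives way to the next? And where does the step lead?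

To answer, one convention is needed: the level is ωB97M-V/def2-TZVP//B3LYP-D3(BJ)/def2-SVP in the gas phase and the energies are given in electronic energy, unless something else is named; a barrier is counted from the separated molecules. The calculation assigns the step a barrier in electronic energy above the separated molecules at ωB97M-V/def2-TZVP//B3LYP-D3(BJ)/def2-SVP in the gas phase that comes to 10.1 kcal/mol.

The first correction is the zero-point energy. The step now carries a barrier in electronic energy with zero-point energy above the separated molecules at ωB97M-V/def2-TZVP//B3LYP-D3(BJ)/def2-SVP in the gas phase that comes to 11.4 kcal/mol. Going from electronic energy to electronic energy with zero-point energy at B3LYP-D3(BJ)/def2-SVP in the gas phase raises the barrier, counted from the separated molecules, by 1.3 kcal/mol.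

The thermal terms come next. Here the step has a barrier in enthalpy above the separated molecules at ωB97M-V/def2-TZVP//B3LYP-D3(BJ)/def2-SVP in the gas phase that comes to 10.9 kcal/mol. Going from electronic energy to enthalpy at B3LYP-D3(BJ)/def2-SVP in the gas phase moves the barrier, counted from the separated molecules, by 0.8 kcal/mol, which counts as about the same.

The next quantity is the one that enters the rate constant of transition state theory: it fixes the quasi-equilibrium population of the saddle point. For this step the calculation arrives at a barrier in free energy (harmonic, 1 atm) above the separated molecules at ωB97M-V/def2-TZVP//B3LYP-D3(BJ)/def2-SVP in the gas phase that comes to 23.8 kcal/mol. Going from electronic energy to free energy (harmonic, 1 atm) at B3LYP-D3(BJ)/def2-SVP in the gas phase raises the barrier, counted from the separated molecules, by 13.7 kcal/mol.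

The treatment of the low modes is the next choice. It leaves the step with a barrier in free energy (low modes after Grimme, 1 atm) above the separated molecules at ωB97M-V/def2-TZVP//B3LYP-D3(BJ)/def2-SVP in the gas phase that comes to 24.2 kcal/mol.

The standard state is the last choice, and it enters both treatments. One value here is a barrier in free energy (harmonic, 1 M) above the separated molecules at ωB97M-V/def2-TZVP//B3LYP-D3(BJ)/def2-SVP in the gas phase that comes to 21.9 kcal/mol. Its counterpart is a barrier in free energy (low modes after Grimme, 1 M) above the separated molecules at ωB97M-V/def2-TZVP//B3LYP-D3(BJ)/def2-SVP in the gas phase that comes to 22.3 kcal/mol.

The last question is where the step leads. The path has a reaction energy in electronic energy between the minima at the two ends of the path at B3LYP-D3(BJ)/def2-SVP in the gas phase that comes to -35.5 kcal/mol. It also has a reaction energy in electronic energy between the minima at the two ends of the path at ωB97M-V/def2-TZVP//B3LYP-D3(BJ)/def2-SVP in the gas phase that comes to -38.5 kcal/mol.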